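Start with what sits on the reacting atoms as drawn: `C[C@H:2]1[O:6][C:4](=O)[CH2:1][CH:5]=[C:9]1C(=O)C(F)(F)F>>C/[CH:2]=[C:9](/C(=O)C(F)(F)F)[CH:5]=[CH2:1].O=[C:4]=[O:6]`. The step drawn here, read from left to right, is a retro-hetero-Diels-Alder loss of carbon dioxide from a 3,6-dihydro-2-pyranone to a diene.

The ring of the reactant has six atoms: C2, O6, C4, C1, C5 and C9, in that order around it. C2 is a stereocentre; it carries a methyl group and one hydrogen and is bonded to the ring oxygen O6. C4 is the carbonyl carbon of the ester group, so it bears O6 and an exocyclic carbonyl oxygen. C1 is a methylene carbon between C4 and C5. C5 carries one hydrogen and is doubly bonded to C9. C9 has no hydrogen: it carries the trifluoroacetyl group, a ketone carbonyl that bears a trifluoromethyl group, and it is joined to C2 by a single bond.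

Two bonds break: C1-C4 and C2-O6. These cut the ring in two places, and O6 and C4 leave still bonded to each other, with the carbonyl oxygen still on C4. That fragment is carbon dioxide, in which O6-C4 rises to a double bond. The four carbons C1, C5, C9 and C2 remain as an open chain, the diene: C1-C5 rises to a double bond, C9-C2 rises to a double bond, and C5-C9 drops to a single bond. C1 is now a terminal methylene, C2 bears its methyl group and one hydrogen and is no longer a stereocentre, and C9 bears the trifluoroacetyl group.

The geometries come from B3LYP-D3(BJ)/def2-SVP; the barriers, electronic energies in the gas phase, count from the reactant at its lowest located minimum. The barrier of this step: 49.9 kcal/mol at M06-2X/def2-TZVP; 48.9 kcal/mol at ωB97M-V/def2-TZVP; the move, -1.0 kcal/mol. Among the 476 steps of its class computed alike the median move is -1.4 kcal/mol; between -1.8 kcal/mol and -0.9 kcal/mol lie eight of ten: this step lies inside that span. The barrier at M06-2X/def2-TZVP with the class's median added came within 0.5 kcal/mol of the barrier at ωB97M-V/def2-TZVP in eight of ten or more of these steps: allow for as much on a next step of the class. Tried on this step: 48.5 kcal/mol expected, 48.9 kcal/mol found at ωB97M-V/def2-TZVP: off by 0.4 kcal/mol, inside the allowance.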